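I need two new bonds in `[CH:6]#[N+:3][NH-:9].C[C:7](C)=[N:8]C1CC1>>C[C:7]1(C)[NH:9][N:3]=[CH:6][N:8]1C1CC1`: C6-N8 and N9-C7. What has to give way is N8-C7, which drops to a single bond, and C6-N3, drawn triple on the left and double on the right. The step drawn here, read from left to right, is a 1,3-dipolar cycloaddition of a nitrile imine to an imine. Partner A is `[CH:6]#[N+:3][NH-:9]`, which bears N3, C6 and N9, and partner B is `C[C:7](C)=[N:8]C1CC1`, which bears C7 and N8.

I read the left side atom by atom. C6 and N9 are the two ends of partner A, with N3 between them. C6 carries one hydrogen. N9 carries one hydrogen and the formal negative charge, and N3 carries the formal positive charge. In partner B, C7 carries two methyl groups and N8 carries a cyclopropyl ring. C6 has to meet N8, and N9 has to meet C7. On the right, C7, N9, N3, C6 and N8 make one ring of five atoms.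

Now I write down what is open. Do the two new bonds grow evenly, or does one of them move first? Which partner gives electrons? What does it cost to bend each partner into shape? How high is the climb, and where does the step end?

I start with the geometry. The optimised saddle point has C6-N8 at 2.03 Å and N9-C7 at 2.79 Å at the transition state. For scale, the finished ring has C6-N8 measuring 1.39 Å at the product end of the path and N9-C7 measuring 1.48 Å.

I want a second yardstick for progress. Charges are IAO charges and bond orders are Wiberg bond orders in the IAO basis, at B3LYP-D3(BJ)/def2-SVP. The saddle point carries a bond order of 0.35 for C6-N8 at the transition state and a bond order of 0.06 for N9-C7. C6-N8 stands at 31% of its change in bond order, and N9-C7 stands at 6% of its change in bond order. Along the path C6-N8 changes before N9-C7. The path runs in two stages through a single transition state, with no minimum between them. On average the two forming bonds stand at 18% of their change in bond order at the transition state. This is an early transition state.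

Next, the electrons. Partner B has given up 0.21 e of charge at the transition state, and partner A has taken up 0.21 e of charge at the transition state. I check the frontier orbitals as well: the gap from the HOMO of partner A to the LUMO of partner B at B3LYP-D3(BJ)/def2-SVP, 6.7 eV, is larger than the gap from the HOMO of partner B to the LUMO of partner A at B3LYP-D3(BJ)/def2-SVP, 5.8 eV.

Now I turn to energy. Energies are given in electronic energy at ωB97M-V/def2-TZVP//B3LYP-D3(BJ)/def2-SVP in the gas phase and a barrier is counted from the separated molecules, unless something else is named. What does the bending cost? The electronic distortion energy of partner B at B3LYP-D3(BJ)/def2-SVP in the gas phase, 3.0 kcal/mol, is smaller than that of partner A, 15.2 kcal/mol. I set the attraction between the bent partners beside those costs: the 15.2 kcal/mol of electronic energy to distort partner A, the 3.0 kcal/mol of electronic energy to distort partner B and the electronic interaction energy of -15.2 kcal/mol between them add up to the barrier of 3.0 kcal/mol in electronic energy above the separated molecules at B3LYP-D3(BJ)/def2-SVP in the gas phase.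

How high is the climb? The calculation gives a barrier of 4.7 kcal/mol at ωB97M-V/def2-TZVP//B3LYP-D3(BJ)/def2-SVP in the gas phase, in electronic energy, above the separated molecules. Where does the step end? The drawn step closes with a -63.6 kcal/mol reaction energy at ωB97M-V/def2-TZVP//B3LYP-D3(BJ)/def2-SVP in the gas phase, in electronic energy, between the separate, relaxed molecules of the two sides.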